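Look at `C/C=[C:3](\[NH2:9])[NH:5][CH:6](O)[CH3:8]` with me, and start where the forecaster started. The forecaster thought of a methane expulsion through a ring. What can you read off the drawing yourself? H9 sits on N9, N9 is bonded to C3, C3 to N5, N5 to C6, and C6 carries the methyl carbon C8 as well as a hydroxy group. Count H9, N9, C3, N5, C6 and C8: six atoms, and they can close a cycle. In that cycle N9-H9 breaks, C6-C8 breaks, and C8-H9 forms. What leaves is `C`, and what stays is `[H]/[O+]=C/N/C([NH-])=C/C`, drawn with a positive oxygen and a negative nitrogen in one molecule.

How high did the forecaster think the climb would be? The forecaster reasoned that the bond from C6 to a methyl carbon is strong and offers no polarization that invites cleavage. It reasoned that a carbon atom should be a poor place to receive a hydrogen from nitrogen. The forecaster argued that a product with separated charges, with no medium around it, would lie high above the starting material. It thought that N5 and the hydroxy group could steady the positive charge building at C6, and that the neighbouring double bond could spread the negative charge of N9. The forecaster judged that neither effect would make the step easy, so it expected a barrier of the kind that goes with strong bond cleavage and charge separation.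

And where on the path would the saddle point sit? The forecaster reasoned that a product so high in energy should pull the transition state toward the product side. The bond to the methyl carbon was expected to be stretched a long way there. The bond from nitrogen to hydrogen was expected to be clearly lengthened as well.

Now turn to the calculation, geometry before energy. It locates a saddle point in which the reacting atoms form the ring of six, and it gives 1.43 Å for C8-H9 and 1.31 Å for N9-H9 and 2.46 Å for C6-C8 at the transition state. For scale, the starting minimum has an N9-H9 distance of 1.02 Å at the reactant end of the path and a C6-C8 distance of 1.53 Å. What moves along the reaction coordinate at that point? The calculation finds a single imaginary frequency of 1577i cm-1. Within that mode, C8-H9 makes up 50% of the stretching of the three forming and breaking bonds in the imaginary mode, and N9-H9 makes up 49% of the stretching of the three forming and breaking bonds in the imaginary mode. For the bond to the methyl group, C6-C8 makes up 0% of the stretching of the three forming and breaking bonds in the imaginary mode.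

How far has each bond changed? A word on terms: by bond order is meant the Wiberg bond order in the IAO basis, by charge the IAO charge, at B3LYP-D3(BJ)/def2-SVP. According to the calculation, C6-C8 has covered 79% of the way to its product bond order at the transition state, while N9-H9 has covered 51% of the way to its product bond order and C8-H9 has covered 47% of the way to its product bond order. On average the three forming and breaking bonds stand at 59% of their change in bond order. What about the methyl carbon itself? The calculation gives C8 with a charge of -0.40 e at the reactant end of the path and then C8 with a charge of -0.67 e at the transition state.

Now you need the energies, and a convention for them: energies are given in electronic energy at M06-2X/def2-TZVP//B3LYP-D3(BJ)/def2-SVP in the gas phase, unless something else is named, and a barrier is counted from the minimum at the reactant end of the path. The calculation gives a 76.9 kcal/mol barrier in electronic energy above the minimum at the reactant end of the path at M06-2X/def2-TZVP//B3LYP-D3(BJ)/def2-SVP in the gas phase. Between the two ends it gives a reaction energy of 45.9 kcal/mol in electronic energy between the minima at the two ends of the path at M06-2X/def2-TZVP//B3LYP-D3(BJ)/def2-SVP in the gas phase.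

That leaves the four items, one at a time. On the height of the climb: the blind forecast of 76.0 kcal/mol for the barrier in electronic energy above the minimum at the reactant end of the path at M06-2X/def2-TZVP//B3LYP-D3(BJ)/def2-SVP in the gas phase came out 0.9 kcal/mol too low, which counts as a hit. On the bond from nitrogen to hydrogen: the blind forecast of 1.45 Å for N9-H9 at the transition state came out 0.14 Å too long, which counts as a hit. On the bond to the methyl carbon: the forecast of 2.15 Å for C6-C8 came out 0.31 Å too short. On the place of the saddle point along the path: the blind forecast that the transition state would be late does not hold: the transition state is central.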